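Which groups sit on the reacting atoms? The reaction as drawn is `O=[c:8]1[o:5][c:4](-c2ccc(Cl)cc2)[n:1][n:6]1C1CC1>>O=[C:8]=[O:5].Clc1ccc([C:4]#[N+:1][N-:6]C2CC2)cc1`. A phenyl ring with chlorine para to its point of attachment stands on C4, a cyclopropyl ring stands on N6, and C8 carries an exocyclic carbonyl oxygen.

As drawn, from left to right, this step is a loss of carbon dioxide from a 1,3,4-oxadiazol-2(3H)-one to a nitrile imine.

How is the starting molecule built? `O=[c:8]1[o:5][c:4](-c2ccc(Cl)cc2)[n:1][n:6]1C1CC1` is a five-membered ring. Going round it, the atoms are N1, C4, O5, C8 and N6, and N6 closes back onto N1, which puts the two nitrogens side by side. C4 is drawn with a double bond to N1 and a single bond to O5, and C8 is joined by single bonds to O5 and N6.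

Which bonds are lost? Two ring bonds break, C4-O5 and N6-C8. They lie apart in the ring, so the ring divides into a two-atom fragment, O5 and C8, and a three-atom fragment, C4, N1 and N6.

What is new in the products? In `O=[C:8]=[O:5]`, C8-O5 rises to a double bond, and C8 now bears two doubly bonded oxygens. In `Clc1ccc([C:4]#[N+:1][N-:6]C2CC2)cc1`, the three-atom fragment is an open chain: C4 is triply bonded to N1, N1 carries a formal positive charge, and N6 carries a formal negative charge.

Both barriers are electronic energies in the gas phase, counted from the reactant at its lowest located minimum, on geometries from B3LYP-D3(BJ)/def2-SVP. From B3LYP/def2-SVP to B3LYP-D3(BJ)/def2-SVP this step's barrier goes from 55.3 kcal/mol to 55.4 kcal/mol: by +0.1 kcal/mol. The 111 steps of its class computed alike show +0.1 kcal/mol in the median for that change, eight of ten between -0.3 kcal/mol and +0.2 kcal/mol: this step lies inside that span. The class's median move, +0.1 kcal/mol, is slight, and the allowance is what counts; the class's median added to the barrier at B3LYP/def2-SVP estimates the barrier at B3LYP-D3(BJ)/def2-SVP for a next step computed alike, 0.4 kcal/mol being the allowance: in the class itself that held for eight of ten or more of the steps. Taken as it is, this step's barrier at B3LYP/def2-SVP misses the one at B3LYP-D3(BJ)/def2-SVP by 0.1 kcal/mol; the sum comes to 55.4 kcal/mol with the median, 0.0 kcal/mol away: within the allowance. The 111 steps counted do not include this step.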